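`CC(=O)[N-:1][N+:2](C)=[CH2:6].Br[C:5]#[CH:9]`

The bonds to be made and altered, C6-C9 and N1-C5 on the one hand, C6-N2 and C9-C5 on the other, run between the labelled atoms of this drawing: `CC(=O)[N-:1][N+:2](C)=[CH2:6].Br[C:5]#[CH:9]>>CC(=O)[N:1]1[N:2](C)[CH2:6][CH:9]=[C:5]1Br`. The step drawn here, read from left to right, is a 1,3-dipolar cycloaddition of an azomethine imine to an alkyne.

The azomethine imine is an open chain of three reacting atoms, N1, N2 and C6. N1 bears a formal negative charge, carries an acetyl group and has no hydrogen. N2 bears a formal positive charge, carries a methyl group and is joined to N1 by a single bond and to C6 by a double bond. C6 is a methylene end with two hydrogens. The two formal charges cancel, and the molecule as drawn is neutral. Its partner is bromoethyne, the smallest alkyne that carries a bromine: C5 holds the bromine, C9 holds one hydrogen, and a triple bond joins the two carbons.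

C6-C9 forms between the methylene end and the hydrogen-bearing alkyne carbon. N1-C5 forms between the acetylated nitrogen and the bromine-bearing alkyne carbon. C6-N2 drops to a single bond. C9-C5 drops to a double bond. The carbonyl of the acetyl group and the nitrogen-nitrogen bond are drawn unchanged on both sides.

New in the product is a five-membered ring of N1, N2, C6, C9 and C5, with no formal charge on either nitrogen. Bromine now stands on a ring carbon that is bonded to the acetylated nitrogen.

B3LYP-D3(BJ)/def2-SVP, gas phase, for energies, geometries and harmonic frequencies alike; in this class two molecules meet at the saddle point, and both barriers count from the separated molecules. Vibrations keep half a quantum each even at absolute zero: the zero-point energy; its change on the way to the saddle point goes into the barrier. The barrier goes from 8.1 kcal/mol in electronic energy to 8.8 kcal/mol with zero-point energy: by +0.7 kcal/mol. In the 54 reactions counted for this class the median correction is +1.0 kcal/mol, four in five from +0.7 kcal/mol to +1.2 kcal/mol. For a further reaction of the class: its electronic barrier plus 1.0 kcal/mol, margin 0.3 kcal/mol: enough in at least four of five counted reactions. This reaction's own sum, 9.1 kcal/mol, misses the computed 8.8 kcal/mol by 0.3 kcal/mol: inside the margin.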